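Start with what sits around the reacting atoms in `[H]/N=[N+:5](/C=[C-:7]/[H])[CH3:9]`. N5 carries a formal positive charge and three neighbours: the methyl carbon C9, a doubly bonded nitrogen that bears a hydrogen, and the inner carbon of a vinyl unit. The outer carbon of that vinyl unit is C7, which carries a formal negative charge and a single hydrogen. So the plus and the minus are separated by one carbon atom, and the methyl group hangs on the positive end.

The product is `[H]/N=[N:5]/C=[CH:7]\[CH3:9]`. Here both formal charges are gone, N5 has two neighbours, and the methyl group stands on C7. Reading one drawing against the other, the bond C9-N5 breaks and the bond C9-C7 forms; the methyl group walks from nitrogen to carbon across the atom in between. At the saddle point the reacting atoms form a ring of four atoms.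

The saddle point and the minima on either side of it were optimised at B3LYP-D3(BJ)/def2-SVP, and every other level named below is a single point on those same geometries. Before any energy, the convention: barriers are counted from the minimum at the reactant end of the path; unless something else is named they are given in electronic energy, in the gas phase, at B3LYP-D3(BJ)/def2-SVP.

How high is the climb for a methyl group that has to leave one atom and reach another through so small a ring? For this step the optimisation level yields a 35.1 kcal/mol barrier in electronic energy above the minimum at the reactant end of the path at B3LYP-D3(BJ)/def2-SVP in the gas phase. What comes back once both charges are cancelled? The answer is a -65.5 kcal/mol reaction energy in electronic energy between the minima at the two ends of the path at B3LYP-D3(BJ)/def2-SVP in the gas phase.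

A barrier quoted in a paper is always a barrier at some level, and the practical question is how much this one moves when the level is changed. What does the dispersion term contribute? With it left out, the methyl shift shows a 35.2 kcal/mol barrier in electronic energy above the minimum at the reactant end of the path at B3LYP/def2-SVP//B3LYP-D3(BJ)/def2-SVP in the gas phase. As for the difference, at B3LYP-D3(BJ)/def2-SVP, in electronic energy, the D3(BJ) dispersion term moves the barrier, counted from the minimum at the reactant end of the path, by 0.1 kcal/mol, which counts as about the same.

Next comes the second level, where the same migration has a 38.8 kcal/mol barrier in electronic energy above the minimum at the reactant end of the path at M06-2X/def2-TZVP//B3LYP-D3(BJ)/def2-SVP in the gas phase. Against the starting point, set against B3LYP-D3(BJ)/def2-SVP, M06-2X/def2-TZVP//B3LYP-D3(BJ)/def2-SVP raises the barrier, counted from the minimum at the reactant end of the path, by 3.8 kcal/mol, both in electronic energy in the gas phase. The reaction energy there is a -67.6 kcal/mol reaction energy in electronic energy between the minima at the two ends of the path at M06-2X/def2-TZVP//B3LYP-D3(BJ)/def2-SVP in the gas phase.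

What does the remaining level make of the methyl shift? It returns a 37.9 kcal/mol barrier in electronic energy above the minimum at the reactant end of the path at ωB97M-V/def2-TZVP//B3LYP-D3(BJ)/def2-SVP in the gas phase, along with a -67.9 kcal/mol reaction energy in electronic energy between the minima at the two ends of the path at ωB97M-V/def2-TZVP//B3LYP-D3(BJ)/def2-SVP in the gas phase. For the barrier, set against B3LYP-D3(BJ)/def2-SVP, ωB97M-V/def2-TZVP//B3LYP-D3(BJ)/def2-SVP raises the barrier, counted from the minimum at the reactant end of the path, by 2.8 kcal/mol, both in electronic energy in the gas phase.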